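`C[C:4](C)([CH3:7])[C@:1](C)(O)[C:6](=O)O`

The bonds to be made and broken all lie among C1, C4, C6 and C7 in this reaction: `C[C:4](C)([CH3:7])[C@:1](C)(O)[C:6](=O)O>>C[C:4](C)=[C:1](C)O.O=[C:6](O)[CH3:7]`. Steps of two public data sets, computed anew, with the same pattern of forming, breaking and order-changing bonds between the same elements make up its class. The bond C1-C6 breaks, and the bond C4-C7 breaks. The bond C7-C6 forms. The bond C1-C4 rises to a double bond. All four of these bonds join carbon to carbon, and none of the bonds to hydrogen or to oxygen is among them.

The reactant is one open-chain molecule, a carboxylic acid with a hydroxyl group on the carbon next to the acid carbon. That carbon is C1, and it bears four different groups: a methyl group, the hydroxyl group, the acid carbon C6 and the quaternary carbon C4. C1 is a stereocentre as drawn. C4 is the centre of a tert-butyl group: besides C1 it bears three methyl groups. One of the three is C7, the carbon that changes partners, and the other two stay on C4. C6 carries a carbonyl oxygen and a hydroxyl oxygen, and both stay on it. No atom in the drawn reaction carries a formal charge. At the saddle point the reacting atoms form a ring of four atoms, running C1, C4, C7, C6 and back to C1.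

One molecule gives two. The new bond to C7 makes acetic acid, with C7 as its methyl group on C6. The new double bond makes the other product, an enol: C1 now bears the hydroxyl group and its methyl group, and C4 bears two methyl groups.

Barriers from the minimum at the reactant end of the path, in electronic energy, in the gas phase, on geometries optimised at B3LYP-D3(BJ)/def2-SVP. -0.1 kcal/mol: by so much this step's barrier moves from B3LYP/def2-SVP, 93.6 kcal/mol, to B3LYP-D3(BJ)/def2-SVP, 93.5 kcal/mol. In its class, 413 steps computed alike, the same change comes to -0.5 kcal/mol in the median and to between -1.3 kcal/mol and +0.1 kcal/mol in eight of ten: this step lies inside that span. The class's median move, -0.5 kcal/mol, is small: what counts on a next step of this class computed alike is the allowance: the barrier at B3LYP/def2-SVP with the median added came within 0.8 kcal/mol of the barrier at B3LYP-D3(BJ)/def2-SVP in eight of ten or more of these steps. For this step the sum is 93.1 kcal/mol and the barrier at B3LYP-D3(BJ)/def2-SVP 93.5 kcal/mol: 0.4 kcal/mol apart, within the allowance; without the median added the miss is 0.1 kcal/mol; this step is one of the 413 steps counted.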